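Which bonds have to be made and broken in the step `C[c:9]1[cH:4][cH:5][nH][c:2]1N>>C[C:9]1=[CH:4][C@H:5]2N[C@@:2]12N`, and what barrier does it have?

A carbon-carbon bond forms, an aromatic carbon-carbon bond becomes a double bond, two aromatic carbon-carbon bonds become single bonds and two aromatic carbon-nitrogen bonds become single bonds: this pattern the step shares with the other members of its class, steps that start from one molecule, all from two public data sets, all recomputed alike. The class takes in which changing bonds share an atom and leaves out all else in a structure; in size the members go up to 9 non-hydrogen atoms.

C2-C5 is the one bond to be made, and three further bonds between labelled atoms change order. The reactant is a pyrrole, a five-membered ring of one nitrogen and the four carbons C2, C9, C4 and C5. The ring nitrogen carries a hydrogen and is bonded to C2 and C5. C2 bears an amino group, its neighbour C9 bears a methyl group, and C4 and C5 carry one hydrogen each. Drawn with localised bonds, the ring has double bonds at C2-C9 and C5-C4 and a single bond at C9-C4. In the step, C2-C5 forms across the ring, C2-C9 drops to a single bond, C5-C4 drops to a single bond and C9-C4 rises to a double bond. The product is bicyclic: the new C2-C5 bond is shared by a three-membered ring of C2, C5 and the nitrogen and a four-membered ring of C2, C9, C4 and C5. C2 is now a saturated carbon bearing the amino group, C5 a saturated carbon bearing its hydrogen, and the double bond of the four-membered ring carries the methyl group on C9 and a hydrogen on C4.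

The geometries come from B3LYP-D3(BJ)/def2-SVP; the barriers, electronic energies in the gas phase, count from the minimum at the reactant end of the path. From B3LYP-D3(BJ)/def2-SVP to ωB97M-V/def2-TZVP this step's barrier goes from 98.1 kcal/mol to 95.7 kcal/mol: by -2.4 kcal/mol. That move has a median of -2.7 kcal/mol in its class (60 steps computed alike) and runs from -3.5 kcal/mol to -1.8 kcal/mol in eight of ten: this step lies inside that span. A next step of this class computed alike: its barrier at B3LYP-D3(BJ)/def2-SVP plus the class's median, give or take 0.9 kcal/mol, is what to expect at ωB97M-V/def2-TZVP: it held in eight of ten or more of these steps. Left as it stands, this step's 98.1 kcal/mol at B3LYP-D3(BJ)/def2-SVP lies 2.4 kcal/mol from its barrier at ωB97M-V/def2-TZVP; adding the median gives 95.4 kcal/mol and leaves 0.3 kcal/mol: within the allowance. The 60 steps counted include this step.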